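`COc1cccc(/[CH:2]=[CH:4]\[CH2:5][O:8][CH:9]=[CH2:3])c1`

C3-C2 has to form and O8-C5 has to break in `COc1cccc(/[CH:2]=[CH:4]\[CH2:5][O:8][CH:9]=[CH2:3])c1>>COc1cccc([C@H:2]([CH2:3][CH:9]=[O:8])[CH:4]=[CH2:5])c1`. The step drawn here, read from left to right, is a Claisen-type [3,3]-sigmatropic rearrangement of an allyl vinyl or allyl aryl ether, sulfide or amine.

What else has to change in the drawn structures? In the reactant, C3 is the methylene end of a vinyl group whose other carbon, C9, carries O8. O8 is joined to C5, C5 to C4, and C4 is double-bonded to C2, the carbon that bears the methoxyphenyl ring. On the way to the product, C3-C9 drops to a single bond and C4-C2 drops to a single bond, while C9-O8 rises to a double bond and C5-C4 rises to a double bond. C9 becomes an aldehyde carbon, and C4 and C5 become a vinyl group on C2.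

What shape do the reacting atoms take at the saddle point? They form a ring of six atoms, and the ring is a chair.

Which structures carry the energies? The saddle point and the minima on both sides were optimised at B3LYP-D3(BJ)/def2-SVP in the gas phase, and each of the five other levels is a single point on those geometries. Two questions stay open: how far does the barrier differ from level to level, and how high is it at each one? What follows is electronic energy at B3LYP-D3(BJ)/def2-SVP in the gas phase, with each barrier counted from the reactant at its lowest located minimum, wherever nothing else is named.

What does each single point do to the barrier? Two of the levels share one functional, and they come first. Set against B3LYP-D3(BJ)/def2-SVP, M06-2X/6-311+G(d,p)//B3LYP-D3(BJ)/def2-SVP raises the barrier, counted from the reactant at its lowest located minimum, by 5.4 kcal/mol; both barriers are in electronic energy in the gas phase. With the second basis set on this functional, set against B3LYP-D3(BJ)/def2-SVP, M06-2X/6-31G(d)//B3LYP-D3(BJ)/def2-SVP raises the barrier, counted from the reactant at its lowest located minimum, by 6.6 kcal/mol; both barriers are in electronic energy in the gas phase.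

Three levels share another functional, and they come next. Starting with the basis set that opened the previous pair, set against B3LYP-D3(BJ)/def2-SVP, ωB97X-D/6-311+G(d,p)//B3LYP-D3(BJ)/def2-SVP raises the barrier, counted from the reactant at its lowest located minimum, by 4.5 kcal/mol; both barriers are in electronic energy in the gas phase. For the next basis set, set against B3LYP-D3(BJ)/def2-SVP, ωB97X-D/def2-SVP//B3LYP-D3(BJ)/def2-SVP raises the barrier, counted from the reactant at its lowest located minimum, by 7.3 kcal/mol; both barriers are in electronic energy in the gas phase. With the remaining basis set, set against B3LYP-D3(BJ)/def2-SVP, ωB97X-D/def2-TZVP//B3LYP-D3(BJ)/def2-SVP raises the barrier, counted from the reactant at its lowest located minimum, by 5.4 kcal/mol; both barriers are in electronic energy in the gas phase.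

How high, then, is the barrier at each level? Keeping the structures of the saddle point and of the minima on both sides as B3LYP-D3(BJ)/def2-SVP gave them, the barrier in electronic energy above the reactant at its lowest located minimum in the gas phase is 32.0 kcal/mol at B3LYP-D3(BJ)/def2-SVP, 37.4 kcal/mol at M06-2X/6-311+G(d,p), 38.6 kcal/mol at M06-2X/6-31G(d), 36.5 kcal/mol at ωB97X-D/6-311+G(d,p), 39.3 kcal/mol at ωB97X-D/def2-SVP and 37.4 kcal/mol at ωB97X-D/def2-TZVP.

What remains is the energy of the product against that of the reactant, taken in the same order of levels. For the level of the geometry, the calculation arrives at a reaction energy of -11.5 kcal/mol in electronic energy between the reactant and the product, each at its lowest located minimum at B3LYP-D3(BJ)/def2-SVP in the gas phase. Next comes a reaction energy of -12.4 kcal/mol in electronic energy between the reactant and the product, each at its lowest located minimum at M06-2X/6-311+G(d,p)//B3LYP-D3(BJ)/def2-SVP in the gas phase. The second basis set of that pair carries a reaction energy of -11.3 kcal/mol in electronic energy between the reactant and the product, each at its lowest located minimum at M06-2X/6-31G(d)//B3LYP-D3(BJ)/def2-SVP in the gas phase. The remaining three single points begin with a reaction energy of -14.9 kcal/mol in electronic energy between the reactant and the product, each at its lowest located minimum at ωB97X-D/6-311+G(d,p)//B3LYP-D3(BJ)/def2-SVP in the gas phase. After it stands a reaction energy of -13.8 kcal/mol in electronic energy between the reactant and the product, each at its lowest located minimum at ωB97X-D/def2-SVP//B3LYP-D3(BJ)/def2-SVP in the gas phase. The list closes with a reaction energy of -13.7 kcal/mol in electronic energy between the reactant and the product, each at its lowest located minimum at ωB97X-D/def2-TZVP//B3LYP-D3(BJ)/def2-SVP in the gas phase.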